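`CC(C)C[C:5]1=[CH:2][CH2:9][O:6][S@:4](=O)[CH2:7]1>>CC(C)C[C:5]([CH:2]=[CH2:9])=[CH2:7].O=[S:4]=[O:6]`

`O=[S@@:4]1[CH2:7][CH:5]=[CH:2][CH2:9][O:6]1>>O=[S:4]=[O:6].[CH2:7]=[CH:5][CH:2]=[CH2:9]`

As drawn, from left to right, either reaction is a retro-hetero-Diels-Alder loss of sulfur dioxide from a sultine to a diene.

The ring is the same in the isobutyl member and the hydrogen member: six atoms, running C5, C2, C9, O6, S4, C7 and back to C5. C5 and C2 share the ring's one carbon-carbon double bond, and S4 carries a further oxygen outside the ring. Two bonds break in each reaction, C7-S4 and C9-O6, and no bond forms between atoms that were apart. The remaining bonds change their order: C7-C5 rises to a double bond, C2-C9 rises to a double bond, C5-C2 drops to a single bond, and O6-S4 rises to a double bond. S4 leaves with both its oxygens as sulfur dioxide, and the chain C7, C5, C2, C9 leaves as a diene.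

One group differs, and it sits on C5. The hydrogen member has a hydrogen there; the isobutyl member has an isobutyl group, a branched four-carbon chain joined through its methylene end. Neither breaking bond touches C5, but it stands next to C7, which loses its bond to S4. In the diene, C5 is an inner carbon, so the isobutyl member gives a diene with the isobutyl group on that carbon, and the hydrogen member gives plain butadiene.

The barriers are told in electronic energy, in the gas phase; the zero of both barriers is the reactant at its lowest located minimum; one set of geometries, from B3LYP-D3(BJ)/def2-SVP, serves both levels; gaps of 1.0 kcal/mol or less are left uncalled.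

The isobutyl member's barrier stands at 21.7 kcal/mol and the hydrogen member's at 21.5 kcal/mol at B3LYP-D3(BJ)/def2-SVP; the gap, 0.2 kcal/mol, is too close to call.

At ωB97M-V/def2-TZVP one finds a barrier of 24.2 kcal/mol for the isobutyl member and of 26.0 kcal/mol for the hydrogen member: the isobutyl member has the lower one, by 1.8 kcal/mol.

The change from B3LYP-D3(BJ)/def2-SVP to ωB97M-V/def2-TZVP moves the isobutyl member's barrier by +2.5 kcal/mol and the hydrogen member's by +4.5 kcal/mol: the gap (the hydrogen member's barrier less the isobutyl member's) goes from -0.2 kcal/mol to +1.8 kcal/mol and so moves by 2.0 kcal/mol.

Across 240 counted pairs of 221 reactions in this class, 5.6 kcal/mol is the median size of a barrier's move and 0.4 kcal/mol that of a gap's; eight of ten gaps move by 1.2 kcal/mol or less; 117 of the pairs have a gap that is called at B3LYP-D3(BJ)/def2-SVP: at ωB97M-V/def2-TZVP the order is kept in 87 of these, turned round in 1 and too close to call in 29; this pair is among those counted.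

Where a further pair of the class comes in, the gap at B3LYP-D3(BJ)/def2-SVP stands for the gap at ωB97M-V/def2-TZVP, give or take 1.2 kcal/mol in eight cases of ten; the barriers themselves move at least twice as far: 5.6 kcal/mol in the median against 0.4 kcal/mol; what is counted is how the change of level carries through a pair, not the error of either level.

The gap of this pair moves by 2.0 kcal/mol, which lies beyond the 1.2 kcal/mol of eight in ten; at B3LYP-D3(BJ)/def2-SVP the two are too close to call; at ωB97M-V/def2-TZVP the isobutyl member has the lower barrier.

How often such an estimate holds was counted on some computed cases of the class; for further cases it may hold less often.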